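In `COC(=O)[C:7]1=[C:5](c2ccc(Cl)cc2)[CH2:4][C:8](=[O:1])[CH2:3]1>>COC(=O)[C:7]([C:5](c1ccc(Cl)cc1)=[CH2:4])=[CH2:3].[C-:8]#[O+:1]` the reacting carbon C8 carries O1 and stands between two methylene carbons, C3 and C4, while the ring neighbour of C3, C7, carries a methyl ester group through the ester's carbonyl carbon and the ring neighbour of C4, C5, carries a para-chlorophenyl group. The step drawn here, read from left to right, is a cheletropic loss of carbon monoxide from a cyclic ketone to a diene. The reactant, `COC(=O)[C:7]1=[C:5](c2ccc(Cl)cc2)[CH2:4][C:8](=[O:1])[CH2:3]1`, is a five-membered ring ketone in which C8 is bonded to C3 and C4, C3 to C7 and C4 to C5, and in which C5 and C7 share the one carbon-carbon double bond of the ring. Each methylene carbon carries two hydrogens, C5 and C7 carry none, and C3 and C4 are inequivalent as drawn. Two bonds break, C4-C8 and C3-C8. C4-C5 rises to a double bond, C7-C3 rises to a double bond, and C5-C7 drops to a single bond. The diene `[CH2:3]=[C:7]([C:5](=[CH2:4])c1ccc(Cl)cc1)C(=O)OC` is an open chain whose methylene ends are C3 and C4 and whose inner carbons are C7 and C5. The remaining fragment, `[C-:8]#[O+:1]`, consists of C8 and O1: the bond between them, double in the ketone, is drawn as a triple bond, with a formal negative charge on C8 and a formal positive charge on O1. Every structure stays as optimised in the gas phase; a solvent model changes the energy alone; barriers are heights above the reactant at its lowest located minimum; one level serves throughout, B3LYP-D3(BJ)/def2-SVP, and the energies are electronic. For this step a barrier of 54.6 kcal/mol in the gas phase stands beside one of 55.7 kcal/mol in a conductor-like polarizable continuum model of toluene: the change of medium shifts the barrier by +1.1 kcal/mol. Taking the 453 counted steps of the class together, the shift of the barrier has +1.1 kcal/mol as its median and +0.6 kcal/mol to +1.4 kcal/mol as the span of eight in ten; this step is one of the counted; it lies within that span. Where a further step of this class comes in, the class's rule gives that step's barrier in the conductor-like model of toluene as the one in the gas phase plus 1.1 kcal/mol; the margin that goes with the estimate is 0.5 kcal/mol, the span's greatest distance from the median; the margin takes up the spread of the shift: how near a continuum model comes to a real solvent is another matter. For the step at hand, 54.6 kcal/mol plus 1.1 kcal/mol gives 55.7 kcal/mol, the very value computed in the conductor-like model of toluene, to the tenth; without the 1.1 kcal/mol of the rule the gap is 1.1 kcal/mol.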